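Start with the groups on the reacting atoms in the reaction as drawn: `[CH:3]#[N+:6][CH2-:2].C/[CH:4]=[N:5]/c1ccc([N+](=O)[O-])cc1>>C[C@@H:4]1[CH:3]=[N:6][CH2:2][N:5]1c1ccc([N+](=O)[O-])cc1`. The step drawn here, read from left to right, is a 1,3-dipolar cycloaddition of a nitrile ylide to an imine.

What do you have on the left? The ylide is a chain of three heavy atoms. C3 is its terminal carbon, with one hydrogen and a triple bond to N6. N6 is the central atom and bears the formal positive charge. C2 is the methylene end on the other side of N6, and it bears the formal negative charge. And the imine? C4 carries one hydrogen and a methyl group, and a double bond joins it to N5. N5 has no hydrogen; its other substituent is a phenyl ring with a nitro group para to N5.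

What do you find on the right? One molecule, built around a five-membered ring. Which bonds are new? There are two. C3-C4 forms between the terminal carbon of the ylide and the imine carbon. C2-N5 forms between the methylene end and the imine nitrogen. Which bonds are gone? Every pair of atoms bonded on the left is still bonded on the right, and what is lost is multiple bonding. C4-N5 drops to a single bond, and the carbon-nitrogen triple bond of the ylide appears as a double bond in the ring. What sits at the reacting atoms now? C4 has four different substituents, and the product is drawn with one configuration there. N5 has three single bonds. N6 and C2 carry no formal charge.

A reaction energy is the difference between the separate, relaxed molecules of the two sides; all energies are electronic energies in the gas phase; the geometries come from B3LYP-D3(BJ)/def2-SVP and stay the same at both levels. From B3LYP-D3(BJ)/def2-SVP to ωB97M-V/def2-TZVP this step's reaction energy goes from -66.4 kcal/mol to -69.7 kcal/mol; the shift is -3.3 kcal/mol. Over 45 counted steps of this class, the same change of level shifts the reaction energy by -4.8 kcal/mol in the median, by -5.6 kcal/mol to -3.9 kcal/mol in eight of ten; this step, one of those counted, lies over that span. On a further step of the class, its reaction energy at B3LYP-D3(BJ)/def2-SVP less 4.8 kcal/mol stands for the one at ωB97M-V/def2-TZVP; the margin is 0.9 kcal/mol, as far as that span reaches from the median; the margin tells how well the one level can stand in for the other in this class, not how accurate either is. Applied to this step, the rule turns -66.4 kcal/mol into -71.2 kcal/mol (less 4.8 kcal/mol); the calculation at ωB97M-V/def2-TZVP has -69.7 kcal/mol; the difference, 1.5 kcal/mol, is outside the margin.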